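`C[C@@H:7]1[CH:9]=[C:8](c2cc(F)cc(F)c2)[CH2:6][C:4]1=[O:2]`

Which bonds change when this ketone gives up carbon monoxide, and what does its barrier come to?

In the drawing, the carbonyl carbon C4 stands between C7, which bears a methyl group and one hydrogen, and C6, a methylene carbon: `C[C@@H:7]1[CH:9]=[C:8](c2cc(F)cc(F)c2)[CH2:6][C:4]1=[O:2]>>C/[CH:7]=[CH:9]\[C:8](c1cc(F)cc(F)c1)=[CH2:6].[C-:4]#[O+:2]`. As drawn, from left to right, this step is a cheletropic loss of carbon monoxide from a cyclic ketone to a diene.

The reactant is a five-membered cyclic ketone with one carbon-carbon double bond in its ring. That double bond joins C9 and C8. C9 bears one hydrogen and is bonded to C7. C8 bears a phenyl ring with fluorine at both meta positions and is bonded to C6. Each of the two carbons attached to C4 thus has a neighbour in the double bond. C7 is a stereocentre as drawn. The phenyl ring carries no labelled atom, and its bonds stay as drawn.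

Two bonds break, both at C4: C7-C4 breaks and C6-C4 breaks. C4 and O2 leave the ring as a separate molecule, `[C-:4]#[O+:2]`, and C4-O2 rises to the triple bond of carbon monoxide, drawn with a formal negative charge on C4 and a formal positive charge on O2. In the chain of four carbons that remains, C7-C9 rises to a double bond, C9-C8 drops to a single bond, and C8-C6 rises to a double bond. The diene `[CH2:6]=[C:8](/[CH:9]=[CH:7]\C)c1cc(F)cc(F)c1` is open-chain, with a terminal methylene end at C6 and a new C7-C9 double bond drawn with the methyl group and C8 on the same side, and C7 is a stereocentre no longer.

Both barriers count from the reactant at its lowest located minimum, at B3LYP-D3(BJ)/def2-SVP in the gas phase, with geometries and harmonic frequencies of that level; in this class one molecule passes through the saddle point. Zero-point energy is what a molecule's vibrations keep at absolute zero; a barrier takes in its change from starting point to saddle point. A correction of -2.6 kcal/mol leads from 57.9 kcal/mol in electronic energy to 55.3 kcal/mol with zero-point energy. Four in five of 383 counted reactions of the class show a correction from -2.8 kcal/mol to -2.3 kcal/mol, median -2.5 kcal/mol. Taking 2.5 kcal/mol off the electronic barrier of each of these reactions gave the one with zero-point energy to within 0.3 kcal/mol in at least four cases in five: the margin to keep. What the median correction gives here, 55.4 kcal/mol, misses the computed 55.3 kcal/mol by 0.1 kcal/mol: inside the margin.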